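In `[H]/N=[C:8](\[C:9](C)=[N:1]\[H])[CH:3](N)[CH3:4]>>N[CH:3]=[CH2:4].C[C:9]([NH2:1])=[C:8]=N` the new bond N1-H4 forms. C4-H4 breaks, and C3-C8 breaks. What is called its class here: steps of two public data sets, computed anew, whose bonds form, break and change in order between the same elements and in the same pattern as this one's. The reactant `[H]/N=[C:8](\[C:9](C)=[N:1]\[H])[CH:3]([CH3:4])N` is an open chain. Its C8 and C9 are directly bonded, and each carries a carbon-nitrogen double bond: C8 to an unlabelled imine nitrogen, C9 to N1. Each of these two nitrogens bears one hydrogen. C9 also bears a methyl group. The third neighbour of C8 is C3, a saturated carbon that bears one hydrogen and an amino group. The remaining neighbour of C3 is C4, a methyl carbon, and H4 is one of its three hydrogens. The chain C4, C3, C8, C9, N1 therefore links the atom that gives up H4 to the atom that receives it. At the saddle point the reacting atoms N1, H4, C4, C3, C8 and C9 form a ring of six atoms. Three bonds change order in the same step: C3-C4 rises to a double bond, C8-C9 rises to a double bond, and C9-N1 drops to a single bond. Cleavage of C3-C8 divides the one reactant molecule into two product molecules. In `[CH2:4]=[CH:3]N`, C3 keeps the amino group and one hydrogen, and C4 bears two hydrogens. The other product, `C[C:9]([NH2:1])=[C:8]=N`, has a cumulated chain of C9, C8 and the unlabelled nitrogen, joined by two double bonds. Its C8 bears no hydrogen, and its C9 bears the methyl group and N1, an amino nitrogen with two hydrogens, one of them the former H4. Barriers from the minimum at the reactant end of the path, in electronic energy, in the gas phase, on geometries optimised at B3LYP-D3(BJ)/def2-SVP. Between M06-2X/def2-TZVP and ωB97M-V/def2-TZVP this step's barrier moves by +2.3 kcal/mol: from 65.1 kcal/mol to 67.4 kcal/mol. Among the 41 steps of its class computed alike the median move is +1.7 kcal/mol; between +0.6 kcal/mol and +2.3 kcal/mol lie eight of ten: this step lies at the upper edge of that span. What to allow for on a next step of this class computed alike: 1.1 kcal/mol around the barrier at M06-2X/def2-TZVP with the class's median added, as in eight of ten or more of these steps. For this step the sum is 66.8 kcal/mol and the barrier at ωB97M-V/def2-TZVP 67.4 kcal/mol: 0.6 kcal/mol apart, within the allowance; taken as it is, the barrier at M06-2X/def2-TZVP misses that at ωB97M-V/def2-TZVP by 2.3 kcal/mol; this step is itself among the 41 steps counted.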